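What can be read off the drawing alone? The reactant `CC(C)[C:4](=O)[NH:8][CH3:6]` is a secondary amide. N8 carries one hydrogen, a methyl group centred on C6, and the carbonyl carbon C4, which in turn bears an isopropyl group. H6 is one of the hydrogens on C6. In the product `CC(C)[C:4](=O)[NH2+:8][CH2-:6]` that hydrogen sits on N8, which now has a formal positive charge, while C6 is left with a formal negative charge right beside it. The drawing thus demands two events: C6-H6 breaks and N8-H6 forms. C6 and N8 are bonded to each other, so the hydrogen moves between neighbouring atoms.

What would one expect from that, with no number at hand? The forecaster reasoned that the lone pair on N8 is shared with the carbonyl group and should accept a proton poorly. It thought that the negative charge on C6 would have no support beyond the positive nitrogen next to it, so the product should lie high above the amide. The forecaster concluded that the transition state should therefore be late. The forecaster pictured the hydrogen passing directly over one saddle, so that the path would run in one stage. It reasoned that the hydrogen must leave the carbon before it could come within bonding distance of the nitrogen, so C6-H6 should change before N8-H6. For the barrier the forecaster expected a very high value, because neither charge would be stabilised.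

Before any number can be weighed, one has to know what it means. For the energies, the level is B3LYP-D3(BJ)/def2-SVP in the gas phase and the energies are given in electronic energy, unless something else is named; a barrier is counted from the minimum at the reactant end of the path. For the electronic bookkeeping, the charges are IAO charges and the bond orders are of Wiberg's kind, in the IAO basis.

Now the path itself, from the reactant end. Where does H6 stand between its two partners in the middle of the stretch? The computed path says that 48% into the stretch of the path in which the bonds change, the electronic energy at B3LYP-D3(BJ)/def2-SVP in the gas phase stands at 96.2 kcal/mol above the minimum at the reactant end of the path; N8-H6 is 1.19 Å long (bond order 0.44), C6-H6 is 1.34 Å long (0.46). Which bond reaches its midpoint where? On the side of the nitrogen, N8-H6 reaches half of its change at 48% of the stretch of the path in which the bonds change. On the side of the carbon, C6-H6 reaches half of its change at 47% of that stretch. As to the sequence of the two: the blind forecast that C6-H6 would change before N8-H6 along the path stays open: the calculation does not settle it.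

Where, then, is the top of the energy profile? According to the calculation, the transition state lies at 69% of the stretch of the path in which the bonds change. The blind forecast that the transition state would be late holds: judged by how far the bond changes have come, the transition state is late.

How high is that top? The path has a barrier in electronic energy above the minimum at the reactant end of the path at B3LYP-D3(BJ)/def2-SVP in the gas phase that comes to 99.1 kcal/mol. Does a second level on the same geometries give another answer? It yields a barrier in electronic energy above the minimum at the reactant end of the path at ωB97M-V/def2-TZVP//B3LYP-D3(BJ)/def2-SVP in the gas phase that comes to 96.5 kcal/mol. Concerning the height, the blind forecast of 75.0 kcal/mol for the barrier in electronic energy above the minimum at the reactant end of the path at B3LYP-D3(BJ)/def2-SVP in the gas phase came out 24.1 kcal/mol too low.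

What remains to be looked at is the product end, with the hydrogen on the nitrogen and the carbon left to itself. There, 99% into the stretch of the path in which the bonds change, the electronic energy at B3LYP-D3(BJ)/def2-SVP in the gas phase stands at 96.9 kcal/mol above the minimum at the reactant end of the path; N8-H6 is 1.02 Å long (bond order 0.82), C6-H6 is 1.88 Å long (0.05). Is there any pause on the way between the two ends? With regard to the shape of the path, the blind forecast that the path would run in one stage holds: along the path the bonds change in one stage.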